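Let us put the step on the board: `[c:3]1(c(OCc2nnn(c2)-c2ccc(cc2)OC)c[cH:10][c:2]([cH:4]1)CC=C)[O:7][C:11](C)([CH:5]=[CH2:1])C>>[C:11](=[CH:5][CH2:1][C@@H:4]1[C:2](=[CH:10]C=C([C:3]1=[O:7])OCc1nnn(c1)-c1ccc(cc1)OC)CC=C)(C)C`. One bond forms and one breaks as drawn: C1-C4 forms, joining the terminal vinyl carbon to a ring carbon, and O7-C11 breaks, cutting the ether oxygen from its tertiary carbon. As drawn, the step is the Claisen rearrangement of an allyl aryl ether.

Now the neighbours of the reacting atoms. C11 carries two methyl groups and C5, and C5 is joined to C1, the methylene terminus. O7 is bonded to C3. C4 is the ring carbon between C3 and C2, and it bears a hydrogen. C2 carries an allyl group of its own, untouched as drawn. On the other side of C3, the next ring carbon holds a second ether oxygen, linked through a methylene group to a triazole ring that bears a methoxyphenyl group.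

Reading the two drawings side by side, other bonds differ as well. In the product C3-O7 rises to a double bond, C11-C5 rises to a double bond, and C5-C1 drops to a single bond. In the ring, C3-C4 and C2-C4 drop to single bonds and C2-C10 turns into a double bond. C4 in the product holds both its hydrogen and C1.

That leaves us with open questions. How long are C1-C4 and O7-C11 in the transition state? How much bond do they carry there? What has become of the neighbouring bonds? How high is the barrier, and where does the step finish?

Take the lengths. We begin with O7-C11 at 1.45 Å at the path's reactant end. The saddle point shows 2.17 Å for C1-C4 and 2.09 Å for O7-C11 at the transition state. The new bond then comes out with C1-C4 at 1.57 Å at the product end.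

Now for how much bond each of these carries: bond orders are of Wiberg's kind, computed with GFN2-xTB. The two drawn changes show an O7-C11 bond order of 0.29 at the saddle point and a C1-C4 bond order of 0.34. The carbon-oxygen bond on the ring comes with a C3-O7 bond order of 1.44. The three-carbon unit has a C5-C1 bond order of 1.49 and a C11-C5 bond order of 1.40. Around C4 in the ring we have a C3-C4 bond order of 1.21 and a C2-C4 bond order of 1.24.

Now the height, and here we need the terms of the energies: gas-phase electronic energy is meant, counted from the path's first minimum, unless noted. Both geometries and energies were produced by OrbMol v2, which is a neural network potential. The calculation finds a barrier that comes to 32.4 kcal/mol. And where does the step finish? For the step as a whole we have a reaction energy that comes to 5.0 kcal/mol between the minima at either end. The path started from a single starting conformer. The potential imitates ωB97M-V/def2-TZVPD. One shift fitted to DFT on similar steps lowered the energy of the saddle point by three tenths of a kcal/mol.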